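Where along its path does the saddle point of this step lie, and does the step stand with the others of its class?

Let us begin with what the drawing gives you, the groups on and next to the atoms that react: `C[C:6]#[N+:5][O-:1].CCS(=O)(=O)[C:3]#[N:7]>>CCS(=O)(=O)[c:3]1[o:1][n:5][c:6](C)[n:7]1`. Take the left-hand molecule, `C[C:6]#[N+:5][O-:1]`, the nitrile oxide. A methyl group sits on C6, C6 is joined to N5 by a triple bond, and N5 carries O1. N5 bears the formal positive charge and O1 the formal negative charge. The methyl group is the one substituent on this reacting chain of three atoms. Now take the second molecule, `CCS(=O)(=O)[C:3]#[N:7]`, the nitrile. Its cyano group is C3 joined to N7 by a triple bond. C3 bears an ethylsulfonyl group through the sulfur atom, and that sulfur also holds two oxygen atoms and the ethyl group. N7 is the open end of the cyano group and carries a lone atom's worth of nothing further, so the substituent of this partner stands on C3 alone. The step drawn here, read from left to right, is a 1,3-dipolar cycloaddition of a nitrile oxide to a nitrile.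

Now read across the arrow, one atom at a time. The carbon that holds the methyl group meets the cyano nitrogen: C6-N7 forms. The oxygen meets the cyano carbon that holds the sulfonyl group: O1-C3 forms. Both new bonds belong to the same step. Every atom of the two reactants is found again in the product, `CCS(=O)(=O)[c:3]1[n:7][c:6](C)[n:5][o:1]1`. Walk around its ring and you pass C3, O1, N5, C6 and N7, then return to C3, which makes a ring of five atoms. O1 stays bonded to N5 in that ring. C6-N5 and N7-C3, each drawn as a triple bond on the left, stand as ring bonds on the right, and neither of them breaks. The methyl group stays on C6 and the ethylsulfonyl group stays on C3, with N7 between those two ring carbons.

At the saddle point the reacting atoms form a ring of five atoms. How far have C6-N7 and O1-C3 come at that point?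

A bond's progress is the share made of its change in Wiberg bond order from end to end of the path; the energies, electronic, in the gas phase, at B3LYP-D3(BJ)/def2-SVP, count from the complex of the two partners. 14.5 kcal/mol is the barrier, -47.6 kcal/mol the reaction energy. The saddle point in numbers: C6-N7 2.07 Å (bond order 0.29) and O1-C3 2.17 Å (bond order 0.24). The 59 steps of its class, computed alike, have a median of 21% for how far the two forming bonds have come at the saddle point, and eight of ten lie between 19% and 23%; here it is 23% on the mean: this step lies at the upper edge of that span, within a point of its end. These steps split at their median reaction energy, -52.5 kcal/mol: the more downhill half has its saddle points at a median of 20%, the other half at 22%: in this class the bonds have come less far at the saddle points of the more downhill steps; this step is of the less downhill half. Beside two other classes computed alike, from the most downhill on, each with its median reaction energy and the median of how far the bonds have come at its saddle points: this step's class, 59 steps: -52.5 kcal/mol, 21%; a [2+2] cycloaddition of two ketenes to a cyclobutane-1,3-dione, 68 steps: -27.8 kcal/mol, 39%; a retro-Diels-Alder loss of an alkyne from a 7-oxanorbornadiene to a furan, 198 steps: +11.1 kcal/mol, 60%. Eight of ten or more of the steps of this step's class keep within 2 points of its median; allow for as much on a next step of the class; less far the more downhill that next step is.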